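Look at the two ketenes as drawn, `O=[C:5]=[CH:4]F` for the fluoro member and `C[CH:4]=[C:5]=O` for the methyl member, each meeting the same aldehyde, `COC([CH:6]=[O:3])OC`. What is the one change? It is the group on C4: fluorine in one member, a methyl group in the other. Where does that group sit relative to the reacting atoms? You will find it right on one of them: C4 takes on the aldehyde carbon C6, and the new bond C4-C6 forms there. Next door, at C5, the new bond C5-O3 forms to the aldehyde oxygen. The product carries a four-membered ring.

What should the group on C4 do to the barrier? The forecaster reasoned that the decisive event would be O3 pushing its lone pair onto C5. Fluorine on C4 should drain density from the cumulated unit and leave C5 a more attractive target for the oxygen. A methyl group would do the opposite and feed density into the cumulene. The forecaster thought that the fluorinated ketene would also start high in energy and have less far to climb. The forecaster concluded that the fluoro member would have the lower barrier, and it guessed a size for the gap.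

The level is ωB97M-V/def2-TZVP//B3LYP-D3(BJ)/def2-SVP in the gas phase and the energies are given in electronic energy, unless something else is named; a barrier is counted from the separated molecules. The blind forecast that the fluoro member would have the lower barrier holds: the barrier in electronic energy above the separated molecules at ωB97M-V/def2-TZVP//B3LYP-D3(BJ)/def2-SVP in the gas phase for the fluoro member, 12.1 kcal/mol, is lower than that for the methyl member, 20.7 kcal/mol. On the size of the gap, the blind forecast of 3.0 kcal/mol for the gap by which the fluoro member would lie below the other, both barriers taken in electronic energy above the separated molecules at ωB97M-V/def2-TZVP//B3LYP-D3(BJ)/def2-SVP in the gas phase, came out 5.6 kcal/mol too small. Across the pair, the barrier in electronic energy above the separated molecules at ωB97M-V/def2-TZVP//B3LYP-D3(BJ)/def2-SVP in the gas phase of the methyl member lies 8.6 kcal/mol above that of the fluoro member.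

Now turn to the transition states. The group stands on C4. The bond to ask about next is C4-C6. How long is it in each member? C4-C6 at the transition state of the methyl member, 2.27 Å, is shorter than that bond at the transition state of the fluoro member, 2.46 Å. Bond orders are Wiberg bond orders in the IAO basis, at B3LYP-D3(BJ)/def2-SVP. How far has this bond come? The share of its change in bond order that C4-C6 has made at the transition state of the methyl member, 33%, is larger than that at the transition state of the fluoro member, 24%.

Now take the other new bond, C5-O3. What length do you find there? C5-O3 at the transition state of the methyl member, 1.85 Å, is longer than that bond at the transition state of the fluoro member, 1.77 Å. And its bond order? The share of its change in bond order that C5-O3 has made at the transition state of the fluoro member, 42%, and that at the transition state of the methyl member, 37%, are about the same. Inside the methyl member, at the transition state of the methyl member, C5-O3 and C4-C6 are about equally far along. Where do these saddle points stand on the path? The transition state is early in both members. Where does the step end for each member? The reaction energy in electronic energy between the separate, relaxed molecules of the two sides at ωB97M-V/def2-TZVP//B3LYP-D3(BJ)/def2-SVP in the gas phase for the methyl member, -39.3 kcal/mol, is higher than that for the fluoro member, -49.1 kcal/mol.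

Now, does the barrier in this pair go along with the C5-O3 distance?

In this pair the lower barrier in electronic energy above the separated molecules at ωB97M-V/def2-TZVP//B3LYP-D3(BJ)/def2-SVP in the gas phase goes with the shorter C5-O3 distance at the transition state.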